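The reaction as drawn is `CC[N+:8](=[CH2:4])[O-:2].COC(=O)C[C:5](C)=[CH2:1]>>CC[N:8]1[CH2:4][C@:5](C)(CC(=O)OC)[CH2:1][O:2]1`. In `CC[N+:8](=[CH2:4])[O-:2]`, N8 carries the ethyl group and a formal positive charge; it is joined by a double bond to the methylene carbon C4 and by a single bond to O2, which carries a formal negative charge. In `COC(=O)C[C:5](C)=[CH2:1]`, the double bond runs from the methylene end C1 to C5. C5 carries a methyl group and a methylene link to the methyl ester group, while C1 carries only hydrogens. The carbonyl carbon of the ester group stands two bonds away from C5. The step drawn here, read from left to right, is a 1,3-dipolar cycloaddition of a nitrone to an alkene. C4 and O2 are the two ends of the chain of three atoms C4, N8 and O2; C5 and C1 are the two ends of the alkene double bond. The drawn structures fix the changes: C4-C5 forms, O2-C1 forms, C4-N8 drops to a single bond, and C5-C1 drops to a single bond. In the drawn product `CC[N:8]1[CH2:4][C@:5](C)(CC(=O)OC)[CH2:1][O:2]1`, a ring of five atoms holds N8, C4, C5, C1 and O2, with N8 bonded to O2. The first partner supplies three of these ring atoms and the second partner supplies two. C5 there has four carbon neighbours: C4, C1, the methyl group and the methylene link.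

The setting, unless another is named: electronic energy, B3LYP-D3(BJ)/def2-SVP, the gas phase, with a barrier measured from the complex of the two partners. Bond orders are Wiberg bond orders in the IAO basis. The two bonds to read along the path are C4-C5 and O2-C1. At 26% of the stretch of the path in which the bonds change, the electronic energy at B3LYP-D3(BJ)/def2-SVP in the gas phase is 11.6 kcal/mol above the complex of the two partners, with C4-C5 at 2.50 Å (bond order 0.13), O2-C1 at 2.32 Å (0.14). The path runs in one stage. Where does the transition state lie? The transition state comes at 53% of the stretch of the path in which the bonds change. How high is the barrier? The calculation finds a barrier that comes to 17.5 kcal/mol in electronic energy above the complex of the two partners at B3LYP-D3(BJ)/def2-SVP in the gas phase. Beside it stands a barrier that comes to 21.1 kcal/mol in electronic energy above the complex of the two partners at ωB97M-V/def2-TZVP//B3LYP-D3(BJ)/def2-SVP in the gas phase. How far along are the two forming bonds at the transition state? Early or late is judged here by the bond orders: on average the two forming bonds have come 42% of their way at the transition state (early under 40%, late over 60%), which makes it central; the place on the way, in per cent of the stretch, is a second measure. The pairs C4-C5 and O2-C1 then come up again. At 97% of the stretch of the path in which the bonds change, the electronic energy at B3LYP-D3(BJ)/def2-SVP in the gas phase is 9.8 kcal/mol below the complex of the two partners, with C4-C5 at 1.64 Å (bond order 0.91), O2-C1 at 1.59 Å (0.88). The point at 97% of that stretch is not the path's end: its energy stands 9.6 kcal/mol above the minimum at the product end of the path. The calculation gives a reaction energy of -19.4 kcal/mol in electronic energy between the minima at the two ends of the path at B3LYP-D3(BJ)/def2-SVP in the gas phase.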